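In `N/[C:1](O)=[CH:7]\C[CH2:8][CH:6]=O>>N[C@:1](O)([CH:6]=O)[CH:7]1C[CH2:8]1`, which bonds among C1, C6, C7 and C8 have to be made and broken? In this step two carbon-carbon bonds form, a carbon-carbon bond breaks and a carbon-carbon double bond becomes a single bond; the steps of its class, steps that start from one molecule, taken from a public data set and computed anew, all share this pattern of bonds between the same elements. For the class it counts which bonds change and which of them share an atom, nothing else in the molecule; no member has more than 10 non-hydrogen atoms.

What is the starting molecule? It is one open chain of five carbons. C1 stands at one end, bears an amino group and a hydroxy group, and is joined to C7 by a double bond. C7 carries one hydrogen and is linked through an unlabelled methylene carbon to the methylene carbon C8. C8 is bonded to C6, the carbon of an aldehyde group at the other end of the chain.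

Which bonds change between these atoms? C8-C7 forms, and C7, C8 and the unlabelled methylene carbon close a ring of three carbons. C1-C6 forms. C8-C6 breaks. C1-C7 drops to a single bond.

How do the reacting atoms stand at the saddle point? There, C1, C7, C8 and C6 form a ring of four atoms.

What does the product hold at these atoms? C1 is a stereocentre as drawn, and its carbon substituents are the aldehyde carbon C6 and the ring carbon C7. C7 bears one hydrogen, and C8 is a ring methylene carbon.

The two barriers told here count from the minimum at the reactant end of the path; in this class one molecule passes through the saddle point; all at B3LYP-D3(BJ)/def2-SVP in the gas phase, the geometries and harmonic frequencies too. At absolute zero the vibrations still hold energy, the zero-point energy; its change up to the saddle point corrects the electronic barrier. For this step the calculation gives 78.9 kcal/mol in electronic energy and 77.2 kcal/mol with zero-point energy: its correction is -1.7 kcal/mol. Four in five of 257 counted steps of the class show a correction from -3.1 kcal/mol to -1.3 kcal/mol, median -2.0 kcal/mol; this step's correction lies inside that range. Taking 2.0 kcal/mol off the electronic barrier of each of these steps gave the one with zero-point energy to within 1.1 kcal/mol in at least four cases in five: the margin to keep. For this step the median correction gives 76.9 kcal/mol, the computed barrier 77.2 kcal/mol: a gap of 0.3 kcal/mol, inside the margin.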